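The forecaster could see the two drawn structures, the list of bonds that change, and the level and medium of the intended calculation; no energy, no length and no bond order was available to it. The reactant is `C[CH:6](O)[N:2]=[C:8]=[O:4]`, in which C6 carries a methyl group, a hydroxyl group, the hydrogen H6 and the nitrogen N2 of an isocyanate unit. The product is `C[C:6](O)=[N+:2]=[C-:8][OH:4]`, drawn with a positive formal charge on N2 and a negative one on C8. With labels the step reads `C[CH:6](O)[N:2]=[C:8]=[O:4]>>C[C:6](O)=[N+:2]=[C-:8][OH:4]`. C6-H6 breaks and O4-H6 forms. The reacting atoms H6, C6, N2, C8 and O4 close a ring of five atoms at the transition state.

From these structures the forecaster reasoned that the product would be much less stable than the neutral isocyanate. It pictured a charge-separated species whose carbanionic centre at C8 should find only weak support from the neighbouring oxygen. The forecaster argued that the hydrogen would have to travel through a small ring to an oxygen poorly placed to receive it, and that the linear cumulated unit would have to bend. It thought that the hydroxyl and methyl groups on C6 might ease the developing positive character there somewhat. The isocyanate oxygen was thought to be a poor acceptor for the hydrogen. The forecaster concluded that the barrier should lie above those usual for hydrogen shifts of this kind. The forecaster inferred that a product so high in energy should pull the transition state toward itself. The forecaster expected the bond from C6 to H6 to be considerably stretched there and the bond from O4 to H6 to be already largely made, and it guessed a late position on the path.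

The geometry comes before any energy. The saddle point of the calculation is characterised by a single imaginary frequency of 1483i cm-1. In that mode O4-H6 makes up 53% of the stretching of the two forming and breaking bonds in the imaginary mode, and C6-H6 makes up 47% of the stretching of the two forming and breaking bonds in the imaginary mode. The bond being made is the natural place to start among the lengths. The optimised saddle point has O4-H6 measuring 1.33 Å at the transition state, to be set against O4-H6 measuring 0.99 Å at the product end of the path. The blind forecast of 1.24 Å for O4-H6 at the transition state is 0.09 Å shorter than the calculated value and counts as a hit. The bond being given up starts with C6-H6 measuring 1.11 Å at the reactant end of the path, and the computed structure shows C6-H6 measuring 1.59 Å at the transition state. For this second length, the forecast of 1.48 Å for C6-H6 is 0.11 Å shorter than the calculated value and counts as a hit.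

Lengths alone do not say how far each bond has come, and bond orders are the tool for that. A convention is needed here: charges are IAO charges and bond orders are Wiberg bond orders in the IAO basis, at B3LYP-D3(BJ)/def2-SVP. The hydrogen in flight is tied to both partners, with an O4-H6 bond order of 0.44 at the transition state and a C6-H6 bond order of 0.39. Expressed as progress, O4-H6 stands at 54% of its change in bond order, while C6-H6 stands at 58% of its change in bond order. The skeleton of the ring responds as well, with a C6-N2 bond order of 1.17, an N2-C8 bond order of 1.74 and a C8-O4 bond order of 1.61. On the course of the transfer, along the path C6-H6 and O4-H6 change together, and the path has a single stage. Across both bonds to H6, the two forming and breaking bonds have made 56% of their change in bond order on average at the transition state. Where the saddle point lies on the path: the blind forecast that the transition state would be late does not hold: the transition state is central.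

The energies remain. Their convention is stated once: the level is ωB97M-V/def2-TZVP//B3LYP-D3(BJ)/def2-SVP in the gas phase and the energies are given in electronic energy, unless something else is named; a barrier is counted from the minimum at the reactant end of the path. Between the two ends, the calculation finds a reaction energy in electronic energy between the minima at the two ends of the path at ωB97M-V/def2-TZVP//B3LYP-D3(BJ)/def2-SVP in the gas phase that comes to 43.1 kcal/mol. The height of the saddle point was evaluated with three functionals on the same structures. One of them yields an 80.1 kcal/mol barrier in electronic energy above the minimum at the reactant end of the path at B3LYP-D3(BJ)/def2-SVP in the gas phase. A second functional returns an 88.2 kcal/mol barrier in electronic energy above the minimum at the reactant end of the path at M06-2X/def2-TZVP//B3LYP-D3(BJ)/def2-SVP in the gas phase. The third evaluation comes out as an 85.1 kcal/mol barrier in electronic energy above the minimum at the reactant end of the path at ωB97M-V/def2-TZVP//B3LYP-D3(BJ)/def2-SVP in the gas phase. As to the height, the blind forecast of 58.0 kcal/mol for the barrier in electronic energy above the minimum at the reactant end of the path at ωB97M-V/def2-TZVP//B3LYP-D3(BJ)/def2-SVP in the gas phase lies 27.1 kcal/mol under the calculated value.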